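`COC(=O)c1ccc[c:6]([O:7]/[C:3](C)=[N:2]/C)c1>>COC(=O)c1ccc[c:6]([N:2](C)[C:3](C)=[O:7])c1`

`CCc1ccc[c:6]([O:7]/[C:3](C)=[N:2]/C)c1>>CCc1ccc[c:6]([N:2](C)[C:3](C)=[O:7])c1`

Read from left to right, both reactions drawn here are of one class: each is a Chapman rearrangement.

A single substituent separates the two reactions: the methoxycarbonyl member carries a methoxycarbonyl group on its benzene ring, and the ethyl member carries an ethyl group at the same ring position. The rest of the two reactants is identical. Each reactant is an aryl imidate. The ring is joined through its carbon C6 to the oxygen O7, and O7 is bonded to the imidate carbon C3. C3 bears a methyl group and a double bond to the nitrogen N2, which carries a methyl group of its own. In both reactions C6-N2 forms and C6-O7 breaks, so the aryl ring passes from oxygen to nitrogen. In the same step, O7-C3 rises to a double bond and C3-N2 drops to a single bond. The varied group stands on no reacting atom and on no neighbour of one: it is attached to the ring carbon meta to C6, with one unsubstituted ring carbon between the two. Each product is a tertiary amide, in which N2 is bonded to the ring carbon C6, to its methyl group and to the carbonyl carbon C3, with O7 as the carbonyl oxygen. The varied group stays in place on the ring of each product.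

For either member a barrier is the height above the reactant at its lowest located minimum; one set of geometries, from B3LYP-D3(BJ)/def2-SVP, serves both levels; no lower barrier is named where the two lie within 1.0 kcal/mol; the kind of energy and the medium stay the same throughout: electronic energy, in the gas phase.

At M06-2X/def2-TZVP the calculation gives 43.1 kcal/mol for the methoxycarbonyl member and 44.2 kcal/mol for the ethyl member; the methoxycarbonyl member's is the lower by 1.1 kcal/mol.

The barriers at ωB97M-V/def2-TZVP are 40.4 kcal/mol for the methoxycarbonyl member and 41.2 kcal/mol for the ethyl member; at 0.8 kcal/mol apart the two are too close to call.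

Going from M06-2X/def2-TZVP to ωB97M-V/def2-TZVP, the barrier of the methoxycarbonyl member moves by -2.7 kcal/mol, that of the ethyl member by -3.0 kcal/mol; the gap between the two, counted as the ethyl member's barrier less the methoxycarbonyl member's, changes from +1.1 kcal/mol to +0.8 kcal/mol, by 0.3 kcal/mol.

Taking the counted pairs of the class together, 178 pairs of 132 reactions, by size, the median move is 3.0 kcal/mol for a barrier and 0.3 kcal/mol for a gap, and eight gaps of ten move by 0.5 kcal/mol or less; among the 97 pairs with a called gap at M06-2X/def2-TZVP the order is the same at ωB97M-V/def2-TZVP for 88, the other way round for none and too close to call for 9; the count holds this pair too.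

Turning to a further pair of the class, the gap at ωB97M-V/def2-TZVP is usually found within 0.5 kcal/mol of the gap at M06-2X/def2-TZVP; against a gap's 0.3 kcal/mol, a barrier's own median move is 3.0 kcal/mol: twice as much or more; none of these numbers says how accurate either level is.

The gap of this pair moves by 0.3 kcal/mol, which lies within the 0.5 kcal/mol of eight in ten; and the order that is called at M06-2X/def2-TZVP cannot be called at ωB97M-V/def2-TZVP.

How often such an estimate holds was counted on some computed cases of the class; for further cases it may hold less often.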